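The bonds to make and to break can be read straight off the drawing: `C=CC[N+:4](=[CH2:2])[O-:1].N#C[C:9]#[C:3]C#N>>C=CC[N:4]1[CH2:2][C:9](C#N)=[C:3](C#N)[O:1]1`. The step drawn here, read from left to right, is a 1,3-dipolar cycloaddition of a nitrone to an alkyne. Two bonds have to be made, C2-C9 and O1-C3, and each joins an atom of one molecule to an atom of the other. On the left, the nitrone carries an allyl group on N4, which also holds O1 by a single bond and C2 by a double bond; N4 has the formal positive charge and O1 the formal negative one. C2 is a methylene end with two hydrogens. Its partner is dicyanoacetylene, in which the triple bond C9-C3 stands between two carbons that each bear a cyano group. On the right stands one molecule with a five-membered ring of O1, N4, C2, C9 and C3. The C2-N4 bond drops to a single bond, and C9-C3 is a double bond on the product side. No pair of bonded atoms comes apart on the drawing. C2 is a ring methylene between N4 and C9. O1 sits on C3, which bears one cyano group, and the other cyano group stands on C9. N4 bears three single bonds, to the allyl group, C2 and O1, in a neutral ring.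

A reaction energy is the difference between the separate, relaxed molecules of the two sides; one set of geometries, optimised at B3LYP-D3(BJ)/def2-SVP, serves both levels; the energies are electronic, in the gas phase. For this step the calculation gives a reaction energy of -43.0 kcal/mol at B3LYP/def2-SVP and of -49.4 kcal/mol at B3LYP-D3(BJ)/def2-SVP; that is a shift of -6.4 kcal/mol. For this class (416 counted steps), the shift has a median of -6.9 kcal/mol, eight of ten from -8.7 kcal/mol to -5.4 kcal/mol; among those counted, this step lies inside that span. For a further step of this class, the reaction energy at B3LYP-D3(BJ)/def2-SVP is estimated as the one at B3LYP/def2-SVP less 6.9 kcal/mol, usually to within 1.8 kcal/mol (how far the span above reaches from its median); that margin is on the change of level alone. Worked on this step, -43.0 kcal/mol less 6.9 kcal/mol makes -49.9 kcal/mol; at B3LYP-D3(BJ)/def2-SVP the calculation gives -49.4 kcal/mol, a gap of 0.5 kcal/mol, inside the margin.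

How often such an estimate holds was counted on some computed cases of the class; for further cases it may hold less often.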